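Let us start with what stands on the board. The diene `[CH2:2]=[CH:9][C:4](=[CH2:3])Cl` carries a chlorine on the inner carbon C4, while its neighbour C9 and the two methylene ends C2 and C3 bear only hydrogen. The partner `O=C1[CH:8]=[CH:7]C(=O)C(Cl)=C1` is a six-membered ring with two carbonyl groups and two ring double bonds. One of these double bonds carries a chlorine; the other, C7-C8, bears only hydrogens, and each of its carbons sits next to a carbonyl carbon. In `O=C1C=C(Cl)C(=O)[C@@H:7]2[CH2:2][CH:9]=[C:4](Cl)[CH2:3][C@H:8]12` C2-C7 forms and C3-C8 forms, C9-C4 rises to a double bond, and C2-C9, C4-C3 and C7-C8 each drop to a single bond. The reacting atoms form a ring of six at the transition state, and its shape is endo.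

How high is the climb? The forecaster reasoned that the two carbonyl groups beside the reacting double bond, helped by the distant chlorine, would make this partner eager to react. It thought that the chlorine on the diene would hold the reaction back somewhat. A barrier on the easy side for this kind of ring closure was expected. For the energy of the whole step, the forecaster argued that trading two pi bonds for two sigma bonds should release a good deal of energy, and that the fused product with its interrupted conjugation would give some of it back.

Here we need a convention for our energies: the level is ωB97M-V/def2-TZVP//B3LYP-D3(BJ)/def2-SVP in the gas phase and the energies are given in electronic energy, unless something else is named; a barrier is counted from the separated molecules. With that settled, we write down a barrier of 13.1 kcal/mol in electronic energy above the separated molecules at ωB97M-V/def2-TZVP//B3LYP-D3(BJ)/def2-SVP in the gas phase. The blind forecast of 14.0 kcal/mol for the barrier in electronic energy above the separated molecules at ωB97M-V/def2-TZVP//B3LYP-D3(BJ)/def2-SVP in the gas phase lies 0.9 kcal/mol over the calculated value and counts as a hit. For the energy of the whole step, the blind forecast of -30.0 kcal/mol for the reaction energy in electronic energy between the separate, relaxed molecules of the two sides at ωB97M-V/def2-TZVP//B3LYP-D3(BJ)/def2-SVP in the gas phase lies 15.9 kcal/mol over the calculated value.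

Now we walk through the kinds of energy for this one saddle point. Going from electronic energy to electronic energy with zero-point energy at B3LYP-D3(BJ)/def2-SVP in the gas phase raises the barrier, counted from the separated molecules, by 1.6 kcal/mol. Next, going from electronic energy to enthalpy at B3LYP-D3(BJ)/def2-SVP in the gas phase moves the barrier, counted from the separated molecules, by 0.9 kcal/mol, which counts as about the same. The free energy is another matter: going from electronic energy to free energy (harmonic, 1 atm) at B3LYP-D3(BJ)/def2-SVP in the gas phase raises the barrier, counted from the separated molecules, by 15.3 kcal/mol. The treatment after Grimme places each vibration's entropy between that of a harmonic oscillator and that of a free rotor, the softer the vibration the closer to the rotor, while zero-point energy and enthalpy stay harmonic. With it, going from electronic energy to free energy (low modes after Grimme, 1 atm) at B3LYP-D3(BJ)/def2-SVP in the gas phase raises the barrier, counted from the separated molecules, by 16.0 kcal/mol. Changing the standard state as well, we arrive at a barrier of 27.3 kcal/mol in free energy (low modes after Grimme, 1 M) above the separated molecules at ωB97M-V/def2-TZVP//B3LYP-D3(BJ)/def2-SVP in the gas phase.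

Then the level of theory: keeping the structures of the saddle point and of the minima on both sides as B3LYP-D3(BJ)/def2-SVP gave them, the barrier in electronic energy above the separated molecules in the gas phase is 6.0 kcal/mol at B3LYP-D3(BJ)/def2-SVP, 5.9 kcal/mol at B3LYP-D3(BJ)/6-31G(d), 9.4 kcal/mol at M06-2X/6-31G(d), 12.7 kcal/mol at M06-2X/def2-TZVP and 13.1 kcal/mol at ωB97M-V/def2-TZVP. Finally the medium. For acetonitrile, going from the gas phase to the SMD (solvation model based on density) continuum model of acetonitrile at B3LYP-D3(BJ)/def2-SVP, in electronic energy, lowers the barrier, counted from the separated molecules, by 1.3 kcal/mol. For toluene, going from the gas phase to the SMD (solvation model based on density) continuum model of toluene at B3LYP-D3(BJ)/def2-SVP, in electronic energy, moves the barrier, counted from the separated molecules, by 0.0 kcal/mol, which counts as about the same.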